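How high is the barrier for `CC[C:4]([CH:3]=[CH2:2])=[CH2:1].FC(F)[CH:8]=[O:9]>>CC[C:4]1=[CH:3][CH2:2][C@@H:8](C(F)F)[O:9][CH2:1]1`, and what does the transition state look like?

The forecaster thought that the difluoromethyl group on C8 would pull electron density from the carbonyl and make C8 strongly electrophilic. The step drawn here, read from left to right, is a hetero-Diels-Alder reaction of a diene with a heterodienophile. Partner A is `[CH2:2]=[CH:3][C:4](=[CH2:1])CC`, which bears C1, C2, C3 and C4, and partner B is `[O:9]=[CH:8]C(F)F`, which bears C8 and O9.

Let us read the drawing with care. C1 and C2 are the two methylene ends of partner A, the ethyl group sits on C4, and the difluoromethyl group sits on C8. C2-C8 and C1-O9 are the new bonds. C3-C4 rises to a double bond, while C2-C3, C4-C1 and C8-O9 each drop to a single bond. The drawn product holds a six-membered ring.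

From there the forecaster argued that the reaction should be polar in character. It expected C2-C8 to be the well-developed contact at the transition state, since a nucleophilic diene end would meet the electrophilic carbonyl carbon there. It expected C1-O9 to stay a long contact, since the oxygen would be the nucleophilic end of the dienophile and C1 should be a weak electrophile. The forecaster reasoned that a cycloaddition should lose much entropy, and it reasoned that the free-energy barrier would stand well above the enthalpic one. It thought that the activated aldehyde would ease the climb. The reaction should be strongly exergonic, so the forecaster expected an early transition state with the oxygen contact barely begun.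

Now let us turn to the calculation and take the geometry first. Its optimised saddle point has C2-C8 measuring 2.07 Å at the transition state. The forecast of 2.05 Å for C2-C8 is 0.02 Å shorter than the calculated value and counts as a hit. At the oxygen end, the structure has C1-O9 measuring 2.08 Å. The forecast of 2.50 Å for C1-O9 is 0.42 Å longer than the calculated value. Down the path, the ring closes with C2-C8 measuring 1.54 Å at the product end of the path and C1-O9 measuring 1.42 Å.

How far have the bonds come at the saddle point? The bond orders are of Wiberg's kind, in the IAO basis and the charges are IAO charges, at B3LYP-D3(BJ)/def2-SVP. The new bonds appear there as C2-C8 with a bond order of 0.45 at the transition state and C1-O9 with a bond order of 0.32. The bonds of the old diene stand as C3-C4 with a bond order of 1.37, C2-C3 with a bond order of 1.44 and C4-C1 with a bond order of 1.47. The carbonyl link shows C8-O9 with a bond order of 1.47. C2-C8 has made 45% of its change in bond order, and C1-O9 has made 33% of its change in bond order. On average the two forming bonds stand at 39% of their change in bond order. The blind forecast that the transition state would be early holds: the saddle point is early. The path has a single stage.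

Next come the frontier orbitals of the two molecules. Here, the gap from the HOMO of partner B to the LUMO of partner A at B3LYP-D3(BJ)/def2-SVP, 7.1 eV, is larger than the gap from the HOMO of partner A to the LUMO of partner B at B3LYP-D3(BJ)/def2-SVP, 4.6 eV.

That leaves the energies, and a convention comes first. Unless something else is named, an energy here is a free energy (low modes after Grimme, 1 atm) at M06-2X/def2-TZVP on geometries from B3LYP-D3(BJ)/def2-SVP in the gas phase and a barrier is counted from the separated molecules. In the calculation, the step as a whole comes to a reaction energy of -15.9 kcal/mol at M06-2X/def2-TZVP//B3LYP-D3(BJ)/def2-SVP in the gas phase, in free energy (low modes after Grimme, 1 atm), between the separate, relaxed molecules of the two sides. Now consider the cost of reshaping the two molecules for the saddle point. The 23.6 kcal/mol of electronic energy to distort partner A, the 14.5 kcal/mol of electronic energy to distort partner B and the electronic interaction energy of -25.6 kcal/mol between them add up to the barrier of 12.5 kcal/mol in electronic energy above the separated molecules at B3LYP-D3(BJ)/def2-SVP in the gas phase.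

Finally, here is the barrier you asked about, in free energy and across several levels. On the geometries optimised at B3LYP-D3(BJ)/def2-SVP, the saddle point's and those of the minima on both sides, the barrier in free energy (low modes after Grimme, 1 atm) above the separated molecules in the gas phase comes to 28.4 kcal/mol at B3LYP-D3(BJ)/def2-SVP, 30.5 kcal/mol at M06-2X/6-31G(d), 26.8 kcal/mol at PBE0-D3(BJ)/def2-SVP, 37.3 kcal/mol at ωB97X-D/def2-TZVP and 35.6 kcal/mol at M06-2X/def2-TZVP. The blind forecast of 24.0 kcal/mol for the barrier in free energy (low modes after Grimme, 1 atm) above the separated molecules at M06-2X/def2-TZVP//B3LYP-D3(BJ)/def2-SVP in the gas phase lies 11.6 kcal/mol under the calculated value.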